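Which bonds are made and which are broken in `CC(=O)OC[C:6]1=[CH:7][C@H:4](C)[S:3](=O)(=O)[CH2:5]1>>CC(=O)OC[C:6](/[CH:7]=[CH:4]/C)=[CH2:5].O=[S:3]=O`, and what becomes of C4-S3 and C5-S3?

As drawn, from left to right, this step is a cheletropic loss of sulfur dioxide from a 3-sulfolene to a diene. C4-S3 and C5-S3 both break, and no bond forms between atoms that were apart. The reactant is a five-membered ring of S3, C4, C7, C6 and C5, with its one carbon-carbon double bond between C6 and C7. S3 carries two oxygens and leaves with them as sulfur dioxide, the second product. The three carbon-carbon bonds among C4, C7, C6 and C5 change their drawn order. C7-C6 drops to a single bond. C4-C7 rises to a double bond, and C6-C5 rises to a double bond. C4 carries a methyl group and one hydrogen, and it is the stereocentre of the reactant, drawn with a defined configuration. In the diene, the methyl group on C4 and the carbon C6 on C7 are drawn trans across the new double bond. C5 is a methylene in the ring and the methylene end of the diene. C7 carries one hydrogen. C6 carries the acetoxymethyl group.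

Every barrier here is an electronic energy at B3LYP-D3(BJ)/def2-SVP; every structure stays as optimised in the gas phase; a solvent model changes the energy alone; each barrier stands above the reactant at its lowest located minimum. The barrier of this step is 16.2 kcal/mol in the gas phase, 17.6 kcal/mol in a conductor-like polarizable continuum model of toluene, a shift of +1.4 kcal/mol with the change of medium. Looking at all 494 counted steps of this class, the same change of medium shifts the barrier by +0.7 kcal/mol in the median, and by +0.1 kcal/mol to +1.2 kcal/mol in eight of ten; this step belongs to those counted and lies above that span. If a further step of this class is in question, its barrier in the gas phase plus 0.7 kcal/mol stands for the one in the conductor-like model of toluene, in most cases within 0.6 kcal/mol, the span's greatest distance from the median; no error of a continuum model is in that margin, only the spread of the shift; the margin of this class is larger than half of its median shift (0.6 kcal/mol against 0.7 kcal/mol): in eight of ten counted steps the barrier shifts the same way, by +0.1 kcal/mol at one end and +1.2 kcal/mol at the other. Taking this step as the case, 16.2 kcal/mol plus 0.7 kcal/mol is 16.9 kcal/mol, beside 17.6 kcal/mol computed in the conductor-like model of toluene, and that leaves 0.7 kcal/mol, outside the margin; with nothing added the gap would be 1.4 kcal/mol.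

How often such an estimate holds was counted on some computed cases of the class; for further cases it may hold less often.

With the geometries unchanged, a better level, ωB97M-V/def2-TZVP, gives this step a gas-phase barrier of 30.7 kcal/mol.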